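What do the drawn structures show? In `O=[N+]([O-])c1ccc([C:5]#[N+:8][O-:7])cc1` the carbon C5 carries a para-nitrophenyl ring and is joined through N8 to the terminal oxygen O7, with a formal positive charge on N8 and a negative one on O7. In `CC/[CH:2]=[CH:6]/C=O` the alkene carbon C2 carries an ethyl group, and its neighbour C6 carries the formyl group.

Which bonds must change to reach `CC[C@@H:2]1[O:7][N:8]=[C:5](c2ccc([N+](=O)[O-])cc2)[C@H:6]1C=O`? C5-C6 forms and O7-C2 forms. The reacting atoms make a ring of five atoms at the transition state, and the enal is s-trans there. The product holds the ethyl group on the ring carbon next to oxygen and the formyl group on the ring carbon next to C5.

How high would one place the barrier from the structures alone? The forecaster reasoned that the nitrophenyl group pulls the frontier orbitals of the first partner down. It reasoned that the formyl group does the same to the alkene. The forecaster concluded that the orbital match of the two should be unfavourable, so that the barrier should lie somewhat above that for a plain alkene.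

And the reaction energy? The forecaster argued that two pi bonds would be traded for two sigma bonds in a new ring. It expected the lost conjugation with the formyl group, and the stability it assumed for the free three-atom partner, to take something away from the energy released.

An energy needs its convention: the level is ωB97M-V/def2-TZVP//B3LYP-D3(BJ)/def2-SVP in the gas phase and the energies are given in electronic energy, unless something else is named; a barrier is counted from the separated molecules. For this saddle point the calculation finds a barrier in electronic energy above the separated molecules at ωB97M-V/def2-TZVP//B3LYP-D3(BJ)/def2-SVP in the gas phase that comes to 10.1 kcal/mol. The blind forecast of 13.5 kcal/mol for the barrier in electronic energy above the separated molecules at ωB97M-V/def2-TZVP//B3LYP-D3(BJ)/def2-SVP in the gas phase came out 3.4 kcal/mol too high. On the energy of the ring closure as a whole, the blind forecast of -41.0 kcal/mol for the reaction energy in electronic energy between the separate, relaxed molecules of the two sides at ωB97M-V/def2-TZVP//B3LYP-D3(BJ)/def2-SVP in the gas phase came out 6.4 kcal/mol too high.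

What does the kind of energy do to this number? With vibrations in their ground state, going from electronic energy to electronic energy with zero-point energy at B3LYP-D3(BJ)/def2-SVP in the gas phase moves the barrier, counted from the separated molecules, by 0.9 kcal/mol, which counts as about the same. The enthalpy of activation is the difference in heat content, thermal energy included, between the saddle point and the starting molecules. Here going from electronic energy to enthalpy at B3LYP-D3(BJ)/def2-SVP in the gas phase moves the barrier, counted from the separated molecules, by 0.5 kcal/mol, which counts as about the same. The next kind is the free energy: going from electronic energy to free energy (harmonic, 1 atm) at B3LYP-D3(BJ)/def2-SVP in the gas phase raises the barrier, counted from the separated molecules, by 13.7 kcal/mol. With the low modes treated after Grimme, going from electronic energy to free energy (low modes after Grimme, 1 atm) at B3LYP-D3(BJ)/def2-SVP in the gas phase raises the barrier, counted from the separated molecules, by 14.6 kcal/mol. Changing the standard state as well leaves a barrier in free energy (low modes after Grimme, 1 M) above the separated molecules at ωB97M-V/def2-TZVP//B3LYP-D3(BJ)/def2-SVP in the gas phase that comes to 22.8 kcal/mol.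

What do other levels make of the same geometries? Side by side, on the geometries optimised at B3LYP-D3(BJ)/def2-SVP, the saddle point's and those of the minima on both sides, the barrier in electronic energy above the separated molecules in the gas phase comes to 5.3 kcal/mol at B3LYP-D3(BJ)/def2-SVP, 8.8 kcal/mol at B3LYP-D3(BJ)/def2-TZVP, 5.8 kcal/mol at PBE0-D3(BJ)/def2-SVP, 12.9 kcal/mol at ωB97X-D/def2-TZVP and 10.1 kcal/mol at ωB97M-V/def2-TZVP.

What does a medium do? For acetonitrile, going from the gas phase to the SMD (solvation model based on density) continuum model of acetonitrile at B3LYP-D3(BJ)/def2-SVP, in electronic energy, raises the barrier, counted from the separated molecules, by 3.3 kcal/mol. For toluene, going from the gas phase to the SMD (solvation model based on density) continuum model of toluene at B3LYP-D3(BJ)/def2-SVP, in electronic energy, raises the barrier, counted from the separated molecules, by 2.7 kcal/mol.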